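How high is the barrier when this ketene meets this aldehyde, and how close can someone come who has only the drawn structures?

Start with what the forecaster could see, and what lay out of its sight. It could see the two structures, the bonds that change, the level and the medium, and it had no number of the calculation to go by. The step as drawn is `Cl[C:10]([CH:6]=[C:4]=[O:1])=[O:9].Fc1cc(F)cc([CH:3]=[O:8])c1>>Fc1cc(F)cc([C@@H:3]2[O:9][C:10](Cl)=[CH:6][C:4](=[O:1])[O:8]2)c1`. As drawn, from left to right, this step is a [4+2] cycloaddition of an alpha-oxoketene with a carbonyl compound to a 1,3-dioxin-4-one. Partner A is `[O:1]=[C:4]=[CH:6][C:10](=[O:9])Cl`, which bears O1, C4, C6, O9 and C10, and partner B is `[O:8]=[CH:3]c1cc(F)cc(F)c1`, which bears C3 and O8.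

Read partner A along its chain. O1 is doubly bonded to C4, C4 is doubly bonded to C6, C6 is joined to C10, and C10 carries the chlorine and a double bond to O9. In partner B, C3 is doubly bonded to O8, bears one hydrogen and is joined to a phenyl ring with two fluorine atoms. Two bonds form, O9-C3 and C4-O8. Across the drawing, C10-C6 rises to a double bond, while O9-C10, C6-C4 and C3-O8 each drop to a single bond. The drawn product is a six-membered ring that holds two oxygen atoms and keeps the chlorine.

The forecaster thought that C4 would be strongly electrophilic. It reasoned that O8 should therefore attack C4 in the lead. The forecaster argued that O9 would be a weak nucleophile, and that C3 would become electrophilic enough for it only once O8 had donated into the ketene. It expected the chlorine on C10 to draw density from O9 and to delay closure at that end further. The forecaster pictured C4-O8 as the shorter bond at the saddle point and O9-C3 as long and loosely engaged. The forecaster assumed that joining two molecules would cost entropy. It expected the difluorophenyl group to dampen the attack of O8 on C4. It guessed a figure for the barrier and a length for each of the two forming bonds. It expected the transition state to be central, neither clearly like the reactants nor like the product.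

Now to the calculation, taking the geometry before any energy. Start at the saddle point, which the calculation locates with a single imaginary frequency of 182i cm-1. Of the stretching of the two forming bonds in the imaginary mode, C4-O8 makes up 67%. The optimised structure has C4-O8 measuring 1.76 Å at the transition state. The forecast of 1.95 Å for C4-O8 was 0.19 Å too long. Turning to the new bond at the other oxygen, the saddle point has O9-C3 measuring 2.20 Å. The forecast of 2.45 Å for O9-C3 was 0.25 Å too long. For scale, the path closes with C4-O8 measuring 1.39 Å at the product end of the path and O9-C3 measuring 1.44 Å.

Next, the bonding at the saddle point. Bond orders are Wiberg bond orders in the IAO basis and charges are IAO charges, at B3LYP-D3(BJ)/def2-SVP. The new bonds carry a C4-O8 bond order of 0.45 at the transition state and an O9-C3 bond order of 0.16. The bonds already present in the partners have a C10-C6 bond order of 1.27, a C6-C4 bond order of 1.36 and a C3-O8 bond order of 1.56. C4-O8 stands at 46% of its change in bond order, and O9-C3 stands at 18% of its change in bond order. On average the two forming bonds stand at 32% of their change in bond order. The blind forecast that the transition state would be central does not hold: the transition state is early.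

Now the energy. What follows is free energy (harmonic, 1 M) at ωB97M-V/def2-TZVP on geometries from B3LYP-D3(BJ)/def2-SVP in the gas phase wherever nothing else is named, with each barrier counted from the complex of the two partners. On the cost of reaching that geometry, the electronic distortion energy of partner B at B3LYP-D3(BJ)/def2-SVP in the gas phase, 2.9 kcal/mol, is smaller than that of partner A, 21.6 kcal/mol. Against that stands an electronic interaction energy of -23.7 kcal/mol between the two distorted partners at the transition state at B3LYP-D3(BJ)/def2-SVP in the gas phase. For the whole step there is a reaction energy in free energy (harmonic, 1 M) between the minima at the two ends of the path at ωB97M-V/def2-TZVP//B3LYP-D3(BJ)/def2-SVP in the gas phase that comes to -5.4 kcal/mol. What remains is the climb itself. Keeping the structures of the saddle point and of the minima on both sides as B3LYP-D3(BJ)/def2-SVP gave them, the barrier in free energy (harmonic, 1 M) above the complex of the two partners in the gas phase is 12.1 kcal/mol at B3LYP-D3(BJ)/def2-SVP, 8.0 kcal/mol at B3LYP/6-31G(d), 10.0 kcal/mol at PBE0-D3(BJ)/def2-SVP, 14.3 kcal/mol at ωB97X-D/def2-SVP and 14.6 kcal/mol at ωB97M-V/def2-TZVP. The blind forecast of 20.0 kcal/mol for the barrier in free energy (harmonic, 1 M) above the complex of the two partners at ωB97M-V/def2-TZVP//B3LYP-D3(BJ)/def2-SVP in the gas phase was 5.4 kcal/mol too high.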